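Reading this as a bench chemist, I begin with what the forecaster had: the drawing and the list of bonds that change. The drawing is `C([C@H]1c2sccc2CC[N:4]1CC)(C)C.O=C(NC)[CH2:3][Cl:6]>>CC[N@@+:4]1([CH2:3]C(=O)NC)CCc2ccsc2[C@@H]1C(C)C.[Cl-:6]`. It saw no number from the calculation, and nothing beyond the structures told it how hard this step is.

The substrate is a six-membered nitrogen ring fused to a sulfur ring. An ethyl group stands on the nitrogen, and an isopropyl group stands on the neighbouring ring carbon. The chloroacetamide carries its chlorine on a methylene carbon next to the amide carbonyl. Both reactants are neutral. The products are a positively charged ring nitrogen bearing four carbon groups, and a chloride ion. N4-C3 forms and C3-Cl6 breaks.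

What happens here is a substitution of halide by a tertiary amine.

The forecaster reasoned that two neutral molecules becoming an ion pair should have to pay for charges with nothing around them to ease the cost. It expected the amide carbonyl beside C3 to help the attack on that carbon. It expected the ethyl group and the isopropyl group near N4 to make the approach harder. The forecaster reasoned that bringing two molecules together should add a free energy cost on top of the electronic barrier. It concluded on one figure from these items. The forecaster expected C3-Cl6 to be clearly stretched at the saddle point. It thought the same groups near N4 would keep the forming N4-C3 bond somewhat long.

Now for the calculation.

Both energies and geometries rest on the neural network potential OrbMol v2. The scale is gas-phase free energy (Grimme's treatment of low modes, 298 K, 1 atm), from the separate molecules, save where noted.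

The substrate and the chloroacetamide face a barrier that comes to 40.7 kcal/mol. The blind guess of 33.0 kcal/mol for the barrier was 7.7 kcal/mol too low. The path was followed from one initial conformer.

Next, the two changing bonds. Charges and Wiberg bond orders are from GFN2-xTB. The saddle point shows a bond order of 0.37 for N4-C3 at the saddle point and a bond order of 0.49 for C3-Cl6.

Then the distances, which a chemist can picture directly. For the bond that breaks, the chloroacetamide has a C3-Cl6 separation of 1.79 Å at the start of the path. Next comes C3-Cl6 measuring 2.34 Å in the transition state. The guess of 2.35 Å for C3-Cl6 proved 0.01 Å too long.

For the bond that forms, the reference is N4-C3 measuring 1.51 Å in the path's last minimum. Against that stands N4-C3 measuring 2.04 Å at the saddle point. The forecast of 2.05 Å for N4-C3 lay 0.01 Å too long. The potential approximates ωB97M-V/def2-TZVPD.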